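The bonds to be made and broken carry their atom labels in the reaction as drawn: `C[N:9]=[C:10]=[N:5]c1cccc(Cl)c1.C[C:1](=[O:4])[OH:2]>>C/[N:9]=[C:10](/[NH:5]c1cccc(Cl)c1)[O:4][C:1](C)=[O:2]`. As drawn, from left to right, this step is an addition of a carboxylic acid to a carbodiimide over a ring of six, giving the O-acylisourea.

The carbodiimide `C[N:9]=[C:10]=[N:5]c1cccc(Cl)c1` holds its central carbon, C10, between two nitrogens, N5 and N9, and is drawn with a double bond to each. N9 bears a methyl group. N5 bears a phenyl ring with a chlorine at the meta position. C10 carries no substituent besides these two nitrogens. The partner is acetic acid, `C[C:1](=[O:4])[OH:2]`. C1 is its carboxyl carbon, with a methyl group, a double bond to O4 and a single bond to O2, and O2 bears H2.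

Two bonds form and one breaks. N5-H2 is the new bond to hydrogen, at the nitrogen that bears the aryl group. C10-O4 is the new carbon-oxygen bond, joining the carbonyl oxygen of the acid to the central carbon of the carbodiimide. O2-H2 breaks, and H2 passes from O2 to N5. The reacting atoms run in the order H2, O2, C1, O4, C10, N5, and the new N5-H2 bond joins the two ends of that chain.

The carboxyl group exchanges the roles of its two oxygens as drawn: C1-O2 rises to a double bond, and O4-C1 drops to a single bond. On the carbodiimide side, N5-C10 drops to a single bond, and N5 ends with the aryl group, the former H2 and C10 as its three neighbours. The drawing keeps a double bond between N9 and C10, and N9 keeps its methyl group.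

In the product `C/[N:9]=[C:10](/[NH:5]c1cccc(Cl)c1)[O:4][C:1](C)=[O:2]`, C10 is bonded to three heteroatoms, N5, N9 and O4. O4 links C10 to C1, which keeps its methyl group and now bears O2 as its carbonyl oxygen. The product holds every atom of both partners. The chlorine on the aryl ring and the two methyl groups stand outside the reacting atoms, and none of their bonds changes in the drawing.

A bond's progress is the share made of its change in Wiberg bond order from end to end of the path; the energies, electronic, in the gas phase, at B3LYP-D3(BJ)/def2-SVP, count from the complex of the two partners. 15.3 kcal/mol up to the saddle point, -5.8 kcal/mol from end to end of the path. The saddle point has N5-H2 at 1.23 Å (bond order 0.48), C10-O4 at 2.02 Å (bond order 0.28) and O2-H2 at 1.25 Å (bond order 0.38). On the mean the three forming and breaking bonds have come 45% of their way at the saddle point; the 47 steps of its class computed alike show a median of 48%, eight of ten between 43% and 51%: this step lies inside that span. Of these steps the half with a reaction energy of -5.9 kcal/mol or under has its saddle points at a median of 47%, the other half at 50%: in this class the bonds have come less far at the saddle points of the more downhill steps; this step is of the less downhill half. Three classes computed alike, in the order of their median reaction energies, each with that median and with the median of how far the bonds have come at its saddle points: 789 steps of the kind a 1,3-dipolar cycloaddition of a nitrile sulfide to an alkene: -35.1 kcal/mol, 27%; 97 steps of the kind a [2,3]-sigmatropic rearrangement of an allylic sulfoxide or selenoxide (the Mislow-Evans type): -10.3 kcal/mol, 45%; this step's own class, 47 steps: -5.9 kcal/mol, 48%. Within 5 points of the median of this step's class: there lie eight of ten or more of its steps, and so much a next step of the class has to allow for; less far the more downhill that next step is. At ωB97M-V/def2-TZVP the median reaction energy for this step's class would be about -8 kcal/mol in place of -5.9 kcal/mol. At ωB97M-V/def2-TZVP the median reaction energy for the 1,3-dipolar cycloaddition of a nitrile sulfide to an alkene would be about -45 kcal/mol in place of -35.1 kcal/mol. At ωB97M-V/def2-TZVP the median reaction energy for the [2,3]-sigmatropic rearrangement of an allylic sulfoxide or selenoxide would be about -1 kcal/mol in place of -10.3 kcal/mol. In solution an allylic sulfoxide is as a rule more stable than its sulfenate, so that rearrangement usually runs slightly uphill.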